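Which way round does this dipole add to the alkyne, and what does the calculation say about the two orientations?

Let us start with the drawings, before any energy. The dipole is `[N-:6]=[N+:8]=[O:5]`: its three atoms run in a chain from oxygen O5 through N8 to nitrogen N6. The alkyne is `COC(=O)c1ccc([C:3]#[CH:1])cc1`. Its two triple-bonded carbons carry different things: C1 bears a hydrogen, while C3 bears the benzene ring, and that ring has the ester group at the position opposite.

Each terminal atom of the dipole must find one carbon of the triple bond, and there are exactly two ways to pair them. In the path named substituted carbon at nitrogen, `[N-:6]=[N+:8]=[O:5].COC(=O)c1ccc([C:3]#[CH:1])cc1>>COC(=O)c1ccc(-[c:3]2[n:6][n:8][o:5][cH:1]2)cc1`, N6-C3 and O5-C1 form: nitrogen lands on the ring-bearing carbon and oxygen on the carbon with the hydrogen. In the path named substituted carbon at oxygen, `[N-:6]=[N+:8]=[O:5].COC(=O)c1ccc([C:3]#[CH:1])cc1>>COC(=O)c1ccc(-[c:3]2[o:5][n:8][n:6][cH:1]2)cc1`, O5-C3 and N6-C1 form, with the partners swapped. Either way two bonds form and a five-membered ring closes, with the ester-bearing benzene ring attached at C3.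

Here is a blind forecast, made from the structures alone. The forecaster reasoned that N6 would carry the bulk of the frontier orbital density and that the oxygen terminus would be a poor partner. It reasoned that the nitrogen-carbon bond should form first, with the oxygen-carbon bond lagging. The forecaster thought that C1 would have the larger orbital coefficient and that N6 should attack it. It argued that C3 would pass developing charge into the ring and on to the ester group, so the lagging oxygen should close there. The forecaster expected that the path with the substituted carbon at oxygen would have the lower barrier.

The setting, unless another is named: electronic energy, ωB97M-V/def2-TZVP//B3LYP-D3(BJ)/def2-SVP, the gas phase, with a barrier measured from the separated molecules. For these two paths, the blind forecast that the substituted carbon at oxygen path would have the lower barrier does not hold: the barrier in electronic energy above the separated molecules at ωB97M-V/def2-TZVP//B3LYP-D3(BJ)/def2-SVP in the gas phase on the substituted carbon at oxygen path, 29.1 kcal/mol, and that on the substituted carbon at nitrogen path, 29.8 kcal/mol, are about the same.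

Now let us follow each path to its saddle point, where the reacting atoms form a ring of five atoms. The charges are IAO charges and the bond orders are of Wiberg's kind, in the IAO basis, at B3LYP-D3(BJ)/def2-SVP. Take the pairing with nitrogen on the ring-bearing carbon. The optimised structure has lengths of 2.09 Å for O5-C1 and 2.08 Å for N6-C3 at the transition state of the substituted carbon at nitrogen path. At the transition state of the substituted carbon at nitrogen path, N6-C3 and O5-C1 are about equally far along. Turn to the swapped pairing. Its saddle point shows lengths of 2.22 Å for O5-C3 and 1.98 Å for N6-C1 at the transition state of the substituted carbon at oxygen path.

With both structures in view, return to the energy. Put as one separation, the barrier in electronic energy above the separated molecules at ωB97M-V/def2-TZVP//B3LYP-D3(BJ)/def2-SVP in the gas phase of the substituted carbon at nitrogen path and that of the substituted carbon at oxygen path lie 0.7 kcal/mol apart, which counts as about the same. The substituted carbon at oxygen path and the substituted carbon at nitrogen path lie too close to name a winner.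

What, then, can we say about the two saddle points side by side? Three questions are worth asking. Where do they sit along the paths? The transition state is early in both paths. How does the terminal nitrogen of the dipole look in each? The charge on N6 at the transition state of the substituted carbon at oxygen path, -0.14 e, and that at the transition state of the substituted carbon at nitrogen path, -0.15 e, are about the same. And what of the two products, measured against the starting molecules? The reaction energy in electronic energy between the separate, relaxed molecules of the two sides at ωB97M-V/def2-TZVP//B3LYP-D3(BJ)/def2-SVP in the gas phase on the substituted carbon at oxygen path, -46.0 kcal/mol, and that on the substituted carbon at nitrogen path, -45.0 kcal/mol, are about the same.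

A last comparison remains, and you can set it beside the barriers already given: the method that supplied the geometries has its own pair. The barrier in electronic energy above the separated molecules at B3LYP-D3(BJ)/def2-SVP in the gas phase on the substituted carbon at oxygen path, 23.3 kcal/mol, is lower than that on the substituted carbon at nitrogen path, 24.7 kcal/mol.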